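Start from the drawing: `C[C:1]1([C:7](=O)C2OCCO2)[CH:3]=[CH:6][CH:9]=[CH:5]1>>C[C:1]1=[CH:5][CH:9]=[CH:6][C@@H:3]1[C:7](=O)C1OCCO1`. On the left, C1 is the one saturated carbon of the main ring, and it carries both a methyl group and the acyl group. The main ring has five carbons. The acyl carbon is C7, a ketone carbon bonded to C1. The other neighbour of C7 is a carbon of the second ring. That second ring has five atoms, two of them oxygens, and the carbon attached to the carbonyl stands between those oxygens. The ring neighbours of C1 are C3 and C5, and each is a CH carbon in a drawn double bond: C3 to C6, and C5 to C9.

On the right, the methyl group is still on C1, while C3 bears its hydrogen and the acyl group. So C7-C3 forms and C7-C1 breaks. C1-C5 and C6-C9 each rise to a double bond, while C3-C6 and C9-C5 each drop to a single bond. As drawn, from left to right, this step is a [1,5]-sigmatropic shift of an acyl group around a cyclopentadiene ring.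

The saddle point and the minima on both sides were optimised at B3LYP-D3(BJ)/def2-SVP, the geometry's own level. Both B3LYP-D3(BJ)/def2-TZVP and M06-2X/6-31G(d) are single points on those structures. How high is the barrier for taking C7 from C1 to C3? How far does that number differ from one of these levels to the next? And where does the product end up relative to the reactant?

These notes keep one default for energies: the setting, unless another is named: electronic energy, B3LYP-D3(BJ)/def2-SVP, the gas phase, with a barrier measured from the reactant at its lowest located minimum. Shifts come next, basis set first and then the other functional. In the calculation, going from B3LYP-D3(BJ)/def2-SVP to B3LYP-D3(BJ)/def2-TZVP//B3LYP-D3(BJ)/def2-SVP, in electronic energy in the gas phase, moves the barrier, counted from the reactant at its lowest located minimum, by 0.5 kcal/mol: the two values count as about the same. Keeping those structures, going from B3LYP-D3(BJ)/def2-SVP to M06-2X/6-31G(d)//B3LYP-D3(BJ)/def2-SVP, in electronic energy in the gas phase, moves the barrier, counted from the reactant at its lowest located minimum, by 0.2 kcal/mol: the two values count as about the same.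

Now the barriers themselves. With the saddle point and the minima on both sides kept as optimised at B3LYP-D3(BJ)/def2-SVP, the barrier in electronic energy above the reactant at its lowest located minimum in the gas phase comes to 18.7 kcal/mol at B3LYP-D3(BJ)/def2-SVP, 19.2 kcal/mol at B3LYP-D3(BJ)/def2-TZVP and 18.9 kcal/mol at M06-2X/6-31G(d).

On to the two ends of the step. The calculation arrives at a reaction energy that comes to -3.4 kcal/mol between the reactant and the product, each at its lowest located minimum, in electronic energy at B3LYP-D3(BJ)/def2-SVP in the gas phase. The next entry for these minima is a reaction energy that comes to -3.2 kcal/mol between the reactant and the product, each at its lowest located minimum, in electronic energy at B3LYP-D3(BJ)/def2-TZVP//B3LYP-D3(BJ)/def2-SVP in the gas phase. Then comes a reaction energy that comes to -2.2 kcal/mol between the reactant and the product, each at its lowest located minimum, in electronic energy at M06-2X/6-31G(d)//B3LYP-D3(BJ)/def2-SVP in the gas phase.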